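`C=C/[CH:3]=[N+:5](/C)[CH2-:7].C[C:9]#[C:6]CO`

Let's fix our eyes on one position, C6, and on what hangs from it. Four groups are tried there: hydroxymethyl, trifluoromethyl, methoxy and methylthio. Everything else in the reaction stays the same from member to member, as you will see once it is drawn. Here is the hydroxymethyl member as a full reaction: `C=C/[CH:3]=[N+:5](/C)[CH2-:7].C[C:9]#[C:6]CO>>C=C[C@@H:3]1[N:5](C)[CH2:7][C:9](C)=[C:6]1CO`.

What do you see on the left? Two molecules. One of them, `C=C/[CH:3]=[N+:5](\[CH2-:7])C`, is common to all four members. Read along it. A carbon-carbon double bond hangs on C3, C3 is double-bonded to N5, N5 carries a positive formal charge and a methyl group, and N5 is joined to C7, a methylene end with a negative formal charge. So you have three atoms in a row, C3, N5 and C7, and the two ends of that row are the carbons that take new bonds.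

The other molecule holds the triple bond C6-C9. C9 carries a methyl group in every member, and C6 carries the group that varies. Look at all four of them: `CC#CCO`, `CC#CC(F)(F)F`, `CC#COC` and `CC#CSC`.

What has to happen to reach the right-hand side? Two bonds form, C3-C6 and C7-C9. C3-N5 drops to a single bond, and the link between C6 and C9, triple on the left, is drawn as a double bond in the product. The formal charges on N5 and C7 are gone from the drawing. C3, N5, C7, C9 and C6 end up as one ring of five atoms, and C6, with its group still attached, sits between C3 and C9 in that ring. At the transition state, too, the reacting atoms form a ring of five atoms, in every member.

So where does the variation sit? Right on a reacting atom: each group is bound directly to C6, one of the two carbons that take a new bond. Sort the groups by the atom that touches C6. The hydroxymethyl and trifluoromethyl groups touch it through carbon; that carbon carries an oxygen and two hydrogens in the one, three fluorines in the other. The methoxy group touches it through oxygen and the methylthio group through sulfur, each with a methyl group on that atom.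

That leaves you two questions to carry along. How high is the barrier for each member? And which other quantity goes along with it from member to member?

A word on the energies: energies are given in electronic energy at ωB97M-V/def2-TZVP//B3LYP-D3(BJ)/def2-SVP in the gas phase and a barrier is counted from the separated molecules, unless something else is named. Now the climb itself. The four members line up in rising order of the barrier in electronic energy above the separated molecules at ωB97M-V/def2-TZVP//B3LYP-D3(BJ)/def2-SVP in the gas phase: the trifluoromethyl member, -1.5 kcal/mol; the methylthio member, 0.5 kcal/mol, and the hydroxymethyl member, 1.4 kcal/mol, about the same; the methoxy member, 2.9 kcal/mol. The members span a range of 4.4 kcal/mol between the lowest and the highest value of the barrier in electronic energy above the separated molecules at ωB97M-V/def2-TZVP//B3LYP-D3(BJ)/def2-SVP in the gas phase in the series.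

Which quantity shall we try against that? Start at the product side of the step, with the closed ring and the group still on C6. What does closing the ring come to for each member? The calculation arranges them in rising order of the reaction energy in electronic energy between the separate, relaxed molecules of the two sides at ωB97M-V/def2-TZVP//B3LYP-D3(BJ)/def2-SVP in the gas phase: the methoxy member, -89.2 kcal/mol; the trifluoromethyl member, -86.1 kcal/mol; the methylthio member, -82.6 kcal/mol, and the hydroxymethyl member, -82.4 kcal/mol, about the same.

Does the reaction energy go along with the barrier here?

Among the four members, in three of the five pairs that differ in both, the lower barrier in electronic energy above the separated molecules at ωB97M-V/def2-TZVP//B3LYP-D3(BJ)/def2-SVP in the gas phase goes with the higher reaction energy between the separate, relaxed molecules of the two sides, in the other two with the lower: the two do not go one way together.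

Turn now to the transition state itself. One more convention applies from here on: bond orders are Wiberg bond orders in the IAO basis and charges are IAO charges, at B3LYP-D3(BJ)/def2-SVP. How far has the reaction come at that point? In the calculation, the transition state is early in all four members.

You have two new bonds to watch, and the methoxy group makes a good place to begin. There, C3-C6 has covered 19% of the way to its product bond order at the transition state of the methoxy member, and C7-C9 has covered 20% of the way to its product bond order. Put as a fact of the structure, C7-C9 and C3-C6 are about equally far along at the transition state of the methoxy member.

The two groups bound through carbon come next. C3-C6 has covered 16% of the way to its product bond order at the transition state of the hydroxymethyl member, and C7-C9 has covered 25% of the way to its product bond order. For the group with the three fluorines, C3-C6 has covered 14% of the way to its product bond order at the transition state of the trifluoromethyl member, and C7-C9 has covered 20% of the way to its product bond order. The group bound through sulfur remains: C3-C6 has covered 14% of the way to its product bond order at the transition state of the methylthio member, and C7-C9 has covered 24% of the way to its product bond order.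

The last quantity is charge, and the atoms to ask about are the two ends of the former triple bond. Start with C6, the atom that bears the group. In rising order of the charge on C6 at the transition state: the methylthio member, -0.28 e; the trifluoromethyl member, -0.18 e; the hydroxymethyl member, -0.12 e; the methoxy member, 0.08 e.

Does the charge on C6 go along with the barrier?

Among the four members, in four of the five pairs that differ in both, the lower barrier in electronic energy above the separated molecules at ωB97M-V/def2-TZVP//B3LYP-D3(BJ)/def2-SVP in the gas phase goes with the more negative charge on C6 at the transition state, in the other one with the more positive.

Now C9, the atom that bears the methyl group in every member. In rising order of the charge on C9 at the transition state: the methoxy member, -0.17 e; the methylthio member, -0.09 e, and the hydroxymethyl member, -0.08 e, about the same; the trifluoromethyl member, 0.00 e.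

And does the charge on C9 go along with the barrier?

Among the four members, in every pair that differs in both, the lower barrier in electronic energy above the separated molecules at ωB97M-V/def2-TZVP//B3LYP-D3(BJ)/def2-SVP in the gas phase goes with the less negative charge on C9 at the transition state.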